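On seeing `C1OC[C:7]12[O:9][CH2:4]2`, the forecaster reasoned that the step would be a ring opening joined to a shift of hydrogen. The drawn structures say what must happen. C7 is the spiro carbon, shared by a four-membered ring that holds one oxygen and by a three-membered ring made of C7, O9 and C4. C4 carries H4. On the way to `C1OC[CH:7]1[O+:9]=[CH-:4]` the bond C4-C7 breaks, the bond C4-H4 breaks, and the bond C7-H4 forms, while O9 stays bonded to both carbons. C4 is left with two partners only, and the product is drawn with a formal positive charge on O9 and a formal negative charge on C4. The reacting atoms C4, H4 and C7 make up a ring of three atoms at the saddle point.

The forecaster argued that making a divalent carbon from a closed-shell ring should cost a great deal of energy. It reasoned that opening the three-membered ring would give some of that cost back, but it held that the electronic price of the divalent carbon would outweigh this. A high barrier was therefore expected. The forecaster inferred that a product lying so high should pull the transition state toward itself. The transition state was thus expected to be late. C4-C7 should then already be stretched beyond a normal single bond. The forecaster pictured H4 bridging the two carbons unevenly, and it thought that H4 would lean toward C7 with the new bond partly made.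

Geometry is the natural place to begin. At the start the calculation gives C4-C7 measuring 1.46 Å at the reactant end of the path and C4-H4 measuring 1.10 Å. The saddle point it locates has C7-H4 at 1.18 Å and C4-H4 at 1.58 Å and C4-C7 at 1.88 Å at the transition state, and the path ends with C7-H4 measuring 1.10 Å at the product end of the path. The position of the hydrogen between its two carbons is then a matter of two distances: C7-H4 at the transition state, 1.18 Å, is shorter than C4-H4, 1.58 Å. The stationary point carries a single imaginary frequency of 449i cm-1, and within that mode C4-H4 makes up 83% of the stretching of the three forming and breaking bonds in the imaginary mode.

How far each bond has changed is a question for the bond orders. For these, the charges are IAO charges and the bond orders are of Wiberg's kind, in the IAO basis, at B3LYP-D3(BJ)/def2-SVP. The calculation finds a C7-H4 bond order of 0.67 at the transition state, a C4-H4 bond order of 0.22 and a C4-C7 bond order of 0.35. Counted as progress, on average the three forming and breaking bonds stand at 72% of their change in bond order. The calculation also gives a synchronicity of 0.97 at the transition state, and the path has a single stage. The bond between C4 and O9 is described by a C4-O9 bond order of 1.01 at the transition state. The charges tell where the electrons sit: the calculation gives C4 with a charge of -0.07 e at the reactant end of the path and C4 with a charge of -0.11 e at the transition state.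

The energies come next. Throughout, the level is ωB97M-V/def2-TZVP//B3LYP-D3(BJ)/def2-SVP in the gas phase and the energies are given in electronic energy, unless something else is named; a barrier is counted from the minimum at the reactant end of the path. The climb to the saddle point comes out as a barrier of 79.4 kcal/mol in electronic energy above the minimum at the reactant end of the path at ωB97M-V/def2-TZVP//B3LYP-D3(BJ)/def2-SVP in the gas phase. Across the whole step the calculation gives a reaction energy of 46.9 kcal/mol in electronic energy between the minima at the two ends of the path at ωB97M-V/def2-TZVP//B3LYP-D3(BJ)/def2-SVP in the gas phase.

The guesses can now be taken one by one. On the height of the climb, the blind forecast of 58.0 kcal/mol for the barrier in electronic energy above the minimum at the reactant end of the path at ωB97M-V/def2-TZVP//B3LYP-D3(BJ)/def2-SVP in the gas phase came out 21.4 kcal/mol too low. On the place of the saddle point along the path, the blind forecast that the transition state would be late holds: this is a late transition state. On the bond to the migrating hydrogen, the blind forecast of 1.45 Å for C7-H4 at the transition state came out 0.27 Å too long. On the opening ring bond, the forecast of 2.05 Å for C4-C7 came out 0.17 Å too long.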